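`CC1([CH2:6][CH2:4][NH2:2])CO1`

Which bonds have to be made and broken among C6, C4, H4 and N2? Read them off the reaction as drawn: `CC1([CH2:6][CH2:4][NH2:2])CO1>>[NH2+:2]=[CH-:4].CC1([CH3:6])CO1`. A carbon-hydrogen bond forms, a carbon-carbon bond breaks, a carbon-hydrogen bond breaks and a carbon-nitrogen single bond becomes a double bond: this step and the other members of its class, steps that start from one molecule, taken from two public data sets and computed anew, share this pattern of bonds. The class takes in which changing bonds share an atom and leaves out all else in a structure; in size the members go up to 10 non-hydrogen atoms.

Start with the reactant, `CC1([CH2:6][CH2:4][NH2:2])CO1`. You have an epoxide, a three-membered ring of two carbons and one oxygen. One ring carbon is a methylene; the other carries a methyl group and a two-carbon chain. C6 is the methylene of that chain joined to the ring carbon. C4 is the chain's end: it bears two hydrogens, one of them H4, and the amino group with N2. What happens to H4? C4-H4 breaks and C6-H4 forms, and H4 ends on the neighbouring carbon. What happens to the chain? C6-C4 breaks, and one molecule becomes two.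

What do you get? On one side, C6 is now a new methyl group, and the ring carbon bears two methyl groups: `CC1(C)CO1`. On the other side stands a fragment of two heavy atoms, where C4-N2 rises to a double bond, C4 bears one hydrogen and a formal negative charge, and N2 bears two hydrogens and a formal positive charge: `[CH-]=[NH2+]`. And at the saddle point? Three of the four named atoms form a ring there, and the fourth lies outside it.

B3LYP-D3(BJ)/def2-SVP for energies, geometries and harmonic frequencies alike, an ideal gas at 298.15 K and 1 atm; in this class one molecule passes through the saddle point, and barriers count from the minimum at the reactant end of the path. A Gibbs free energy of activation adds to the electronic barrier the changes in zero-point energy, thermal enthalpy and, times minus the temperature, entropy. This step's barrier goes from 72.3 kcal/mol in electronic energy to 67.1 kcal/mol in free energy: by -5.2 kcal/mol. One molecule keeps its translation and nearly all its rotation: the entropy term alone comes to -0.5 kcal/mol. 89 steps counted for the class: a median correction of -5.5 kcal/mol, four in five between -6.4 kcal/mol and -4.3 kcal/mol; this step's correction lies inside that range. For a further step of the class: its electronic barrier less 5.5 kcal/mol, margin 1.2 kcal/mol: enough in at least four of five counted steps. Here: 66.8 kcal/mol with the median correction, 67.1 kcal/mol by the calculation: 0.3 kcal/mol apart, inside the margin. B3LYP-D3(BJ)/def2-SVP puts this step's electronic barrier too low: on the same geometries ωB97M-V/def2-TZVP gives 79.3 kcal/mol.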